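The two reactants are `C[C@:2]1(C(F)(F)C(F)(F)F)[CH:3]=[CH:1][CH2:8]1` and `C[C@@]1(c2cccc([N+](=O)[O-])c2)C=CC1`. Each is a four-membered ring with one double bond.

In both, C2 is the ring carbon that carries a methyl group and the varied group: pentafluoroethyl in one member, 3-nitrophenyl in the other. C3 and C1 share the ring double bond, and C8 is the methylene carbon that closes the ring to C2. The ring opens when C2-C8 breaks. C2-C3 rises to a double bond, C1-C8 rises to a double bond, and C3-C1 drops to a single bond. The varied group therefore sits directly on an atom that loses a bond.

What should this change do to the barrier? The forecaster reasoned that the varied group turns inward toward C8 in both members. It expected the filled carbon-fluorine bonds of the pentafluoroethyl group to repel the electrons of the breaking bond. It reasoned that the 3-nitrophenyl group could turn its flat face toward the ring, and that its pi system could interact favourably with the breaking bond. It expected conjugation with the new C2-C3 double bond to help as well. The forecaster concluded that the 3-nitrophenyl member would have the lower barrier, and it guessed a size for the gap.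

Energies are given in electronic energy at ωB97M-V/def2-TZVP//B3LYP-D3(BJ)/def2-SVP in the gas phase, unless something else is named, and a barrier is counted from the reactant at its lowest located minimum. The blind forecast that the 3-nitrophenyl member would have the lower barrier holds: the barrier in electronic energy above the reactant at its lowest located minimum at ωB97M-V/def2-TZVP//B3LYP-D3(BJ)/def2-SVP in the gas phase for the pentafluoroethyl member, 39.1 kcal/mol, is higher than that for the 3-nitrophenyl member, 37.2 kcal/mol. On the size of the gap, the blind forecast of 6.0 kcal/mol for the gap by which the 3-nitrophenyl member would lie below the other, both barriers taken in electronic energy above the reactant at its lowest located minimum at ωB97M-V/def2-TZVP//B3LYP-D3(BJ)/def2-SVP in the gas phase, came out 4.1 kcal/mol too large. Set side by side, the barrier in electronic energy above the reactant at its lowest located minimum at ωB97M-V/def2-TZVP//B3LYP-D3(BJ)/def2-SVP in the gas phase of the pentafluoroethyl member lies 1.9 kcal/mol above that of the 3-nitrophenyl member.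

How far has the ring opened at each transition state? The bond to ask about is the one that breaks at the carbon carrying the varied group. By bond order is meant the Wiberg bond order in the IAO basis, at B3LYP-D3(BJ)/def2-SVP. For that bond, the share of its change in bond order that C2-C8 has made at the transition state of the 3-nitrophenyl member, 47%, and that at the transition state of the pentafluoroethyl member, 49%, are about the same. As for the place of the saddle point on the path, the transition state is central in both members.

Where does the step end? The reaction energy in electronic energy between the separate, relaxed molecules of the two sides at ωB97M-V/def2-TZVP//B3LYP-D3(BJ)/def2-SVP in the gas phase for the pentafluoroethyl member, -6.4 kcal/mol, is higher than that for the 3-nitrophenyl member, -10.7 kcal/mol.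

What remains is the pair of barriers once more. The barrier in electronic energy above the reactant at its lowest located minimum at B3LYP-D3(BJ)/def2-SVP in the gas phase for the 3-nitrophenyl member, 32.7 kcal/mol, is lower than that for the pentafluoroethyl member, 35.7 kcal/mol.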